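In the step drawn here, what sits at the reacting atoms, and which bonds are new and which are gone? The step reads `FC(F)(F)[CH:10]=[CH2:9].O=[N+]([O-])c1cccc([C:5](=[O:7])[O:4][OH:3])c1>>FC(F)(F)[C@H:10]1[CH2:9][O:3]1.O=[N+]([O-])c1cccc([C:5]([OH:7])=[O:4])c1`. The step drawn here, read from left to right, is an epoxidation of an alkene by a peracid (the Prilezhaev reaction).

The trifluoromethyl group sits on C10, and C10 is joined across the double bond C9-C10 to the methylene end C9. The other reactant, `[O:7]=[C:5]([O:4][OH:3])c1cccc([N+](=O)[O-])c1`, is a peracid on a benzene ring, with a nitro group meta to the peracid chain. Along that chain, C5 bears the carbonyl oxygen O7 and the peroxide oxygen O4; O4 is joined to the second peroxide oxygen O3, and O3 carries the hydrogen H3.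

The product side also holds two molecules. One is the epoxide `FC(F)(F)[C@H:10]1[CH2:9][O:3]1`, a three-membered ring of two carbons and one oxygen; the other is the nitrobenzoic acid `[O:4]=[C:5]([OH:7])c1cccc([N+](=O)[O-])c1`. O3 is the ring oxygen of the epoxide: C9-O3 and C10-O3 are new bonds, and C9-C10 drops to a single bond. The bonds that O3 had in the peracid are gone: O3-O4 breaks and O3-H3 breaks. H3-O7 is a new bond. C5-O7 drops to a single bond and O4-C5 rises to a double bond: O7 is the hydroxyl oxygen of the acid, and O4 is its carbonyl oxygen. C10 is drawn with a defined configuration in the epoxide.

Everything here is at B3LYP-D3(BJ)/def2-SVP in the gas phase, the geometries and harmonic frequencies too; both reaction energies are differences between the separate, relaxed molecules of the two sides, product side less reactant side; the class is one in which two molecules become two others. For this step the calculation gives a reaction energy of -48.3 kcal/mol in electronic energy and of -46.6 kcal/mol with zero-point energy: its correction is +1.7 kcal/mol. The correction is a change in zero-point energy, the energy that every vibration keeps even at absolute zero: the product side's less the reactant side's. Class aside, over 2,071 computed steps in which two molecules become two others, none larger than 23 non-hydrogen atoms, the corrections have their median at +1.2 kcal/mol; -0.2 kcal/mol to +1.8 kcal/mol holds four in five; so a step of no known class is estimated by its electronic reaction energy plus 1.2 kcal/mol, with 1.4 kcal/mol as the margin. A step run backwards has the opposite correction, though, so that estimate holds only for steps like those counted. In this class by itself 503 steps are counted: a median correction of +1.4 kcal/mol, with four in five from +1.0 kcal/mol to +1.7 kcal/mol; this step's own correction lies at the upper end of that range. Knowing the class sharpens the estimate: add 1.4 kcal/mol to the electronic reaction energy of a further step to reach the one with zero-point energy, margin 0.4 kcal/mol (how far that range reaches from its median); the margins told here describe the correction's spread, not the reaction energy's accuracy. For this step the count of molecules alone leads to -47.1 kcal/mol, the calculation to -46.6 kcal/mol: a gap of 0.5 kcal/mol, inside the count's margin of 1.4 kcal/mol. With the class's median instead, -48.3 kcal/mol plus 1.4 kcal/mol makes -46.9 kcal/mol, 0.3 kcal/mol away from the computed -46.6 kcal/mol, inside the class's margin of 0.4 kcal/mol; here the class's rule comes nearer.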